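Here is the drawing I start from: `c1([C@@H](N(C2CC2)C(/[CH:9]=[CH:6]/c2ccccc2)=O)C(=O)NCc2ccccc2)ccccc1.[cH:2]1[cH:3]o[cH:5][cH:7]1>>[C@H:5]12O[C@H:3]([C@H:9]([C@@H:6]1c1ccccc1)C(N([C@H](c1ccccc1)C(NCc1ccccc1)=O)C1CC1)=O)[CH:2]=[CH:7]2`. In the furan, C5 and C3 are the ring carbons bonded to oxygen, and C7 and C2 sit between them. In the substrate, the alkene joins C9, which carries the amide carbonyl, to C6, which carries a phenyl ring. The amide nitrogen bears a cyclopropyl group and a carbon with a phenyl ring and a benzylamide group. In the product, C6-C5 and C9-C3 are new bonds, and the oxygen bridges C5 and C3. C9-C6 becomes single, C5-C7 and C2-C3 drop to single bonds, and C7-C2 becomes a double bond.

Read left to right, the step is a Diels-Alder reaction.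

What would somebody make of this from the drawing? The forecaster was given the structures, the changing bonds, the method and the questions, and no number. The forecaster judged the alkene to be only weakly activated by its tertiary amide. It thought the amide might be twisted out of conjugation. The forecaster reasoned that the phenyl ring on C6 would stabilise the alkene and that part of this stabilisation would be lost at the transition state. The forecaster thought furan a reluctant diene. It expected these points to push the barrier up. The forecaster reasoned that contact between furan and the large substrate would pull the barrier back down. It argued that electronic energy would carry no entropy penalty.

The forecaster then turned to the new bonds. It thought the amide would make C6 the electrophilic end of the alkene, but it expected that pull to be weak. The forecaster reasoned that the phenyl group would push the other way. It argued that bonding at C9 would leave benzylic stabilisation developing at C6. It also judged C6 the harder carbon to reach, with the aryl ring on it. The forecaster concluded that C9-C3 would be the shorter bond at the transition state and that C6-C5 would be the longer one.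

Values are gas-phase electronic energy, counted from the separate molecules. Behind energies and geometries stands a neural network potential, OrbMol v2. The potential was trained to match ωB97M-V/def2-TZVPD. Geometries and energies both include a correction from a small network taught on related steps at the potential's target DFT level.

The computation returns an activation barrier of 17.8 kcal/mol; the blind forecast of 21.0 kcal/mol for the barrier was 3.2 kcal/mol too high. Across the whole step there is a reaction energy of -12.2 kcal/mol, between the isolated, relaxed molecules of both sides. One starting conformer lies behind the barrier.

Now the bonds themselves. GFN2-xTB gave the Wiberg bond orders and the charges. The saddle point has C6-C5 with a bond order of 0.42 in the transition state and C9-C3 with a bond order of 0.33. In the alkene of the substrate sits C9-C6 with a bond order of 1.38. The furan ring carbons show C5-C7 with a bond order of 1.28, C7-C2 with a bond order of 1.56 and C2-C3 with a bond order of 1.31. The substrate has taken up electron density at the saddle point, and the furan has given up electron density at the transition state.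

For the lengths, the product makes a useful yardstick. The optimised product has C6-C5 of length 1.56 Å at the end of the path and C9-C3 at 1.57 Å at the product end. The saddle point itself has a C6-C5 length of 2.02 Å at the saddle point; the forecast of 2.28 Å for C6-C5 proved 0.26 Å too long. On the amide end of the alkene sits C9-C3 at 2.19 Å at the saddle, and the guess of 2.10 Å for C9-C3 ended up 0.09 Å too short. The carbonyl group on the alkene lies under the diene (endo), and the other approach is not told here.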